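Two bonds have to be made here, and the drawn reaction names them by their labels: `COC(=O)[N-:6][N+:7](C)=[CH2:8].CC[C:1]#[C:3]C>>CC[C:1]1=[C:3](C)[CH2:8][N:7](C)[N:6]1C(=O)OC`. The step drawn here, read from left to right, is a 1,3-dipolar cycloaddition of an azomethine imine to an alkyne.

The azomethine imine is `COC(=O)[N-:6][N+:7](C)=[CH2:8]`, and the alkyne is `CC[C:1]#[C:3]C`. Three atoms in a row of the azomethine imine take part: N6, N7 and C8. N6 carries the formal negative charge and N7 the formal positive charge, and N7 is joined to C8 by a double bond. C8 is a methylene end, with two hydrogens and no other group. N6 bears an ester group, a methoxycarbonyl group attached through its carbonyl carbon. The central atom N7 bears a methyl group. Of the two termini of this three-atom unit, then, one holds the ester group and the other holds hydrogens alone.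

In the alkyne, C1 and C3 are joined by a triple bond. C1 bears an ethyl group and C3 bears a methyl group, so the two ends of the triple bond differ, and the drawing shows one of the two possible pairings. The new bond C8-C3 joins the methylene end to the carbon with the methyl group. The new bond N6-C1 joins the nitrogen with the ester group to the carbon with the ethyl group.

Two further bonds change without being severed. C8-N7 drops to a single bond, and C3-C1 drops to a double bond. Neither counts as a bond that breaks, and the drawn step has no bond that does.

The product, `CC[C:1]1=[C:3](C)[CH2:8][N:7](C)[N:6]1C(=O)OC`, is a five-membered ring with two adjacent nitrogens, and it carries no formal charges. Read round the ring, the atoms run N6, N7, C8, C3, C1 and back to N6. C8 is now a methylene group between N7 and C3. The double bond between C1 and C3 stands in the ring, with the ethyl group on C1 and the methyl group on C3. N6 keeps its ester group, and N7 keeps its methyl group.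

How far a bond has come means the share that it has made of its change in Wiberg bond order between the path's two ends; energies are electronic, at B3LYP-D3(BJ)/def2-SVP, in the gas phase, counted from the complex of the two partners. The step has a barrier of 11.2 kcal/mol and a reaction energy of -53.6 kcal/mol. The saddle point has C8-C3 at 2.20 Å (bond order 0.31) and N6-C1 at 2.37 Å (bond order 0.21). At the saddle point the two forming bonds have come 26% of their way on the mean; its class, 57 steps computed alike, has a median of 24%, with eight of ten from 23% to 26%: this step lies at the upper edge of that span. These steps split at their median reaction energy, -58.7 kcal/mol: the more downhill half has its saddle points at a median of 24%, the other half at 25%: in this class the two halves do not part clearly; this step is of the less downhill half. Beside two other classes computed alike, from the most downhill on, each with its median reaction energy and the median of how far the bonds have come at its saddle points: this step's own class, 57 steps: -58.7 kcal/mol, 24%; 195 steps of the kind a rearrangement of an isocyanide to a nitrile: -19.3 kcal/mol, 61%; 54 steps of the kind an ester pyrolysis (syn elimination of an acid from a carboxylic or carbonic ester): +9.6 kcal/mol, 53%.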